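In `C[C:3](C)=[CH:4][CH2:6][O:7][S@@:9](=O)c1ccccc1F>>C[C:3](C)([CH:4]=[CH2:6])[S:9](=O)(c1ccccc1F)=[O:7]`, two methyl groups sit on C3, one end of a carbon-carbon double bond; the other end, C4, carries one hydrogen and the methylene carbon C6, and C6 is bonded to the oxygen O7. The step drawn here, read from left to right, is a [2,3] rearrangement of an allyl sulfinate to an allyl sulfone. On the left, the allyl sulfinate is a chain that runs from C3 through C4 and C6 to O7 and ends at S9, with O7 singly bonded to both of its neighbours. S9 carries O7, an unlabelled oxygen joined by a double bond, and a benzene ring that has a fluorine on the ring carbon next to the one bonded to S9. The drawing gives S9 a defined configuration. On the right, the allyl sulfone is branched at C3, which has no hydrogen and bears S9 beside C4. C4 and C6 make up a vinyl group with C6 as its terminal methylene. S9 now carries four groups, among them two doubly bonded oxygens, of which O7 is one, and the drawing marks no configuration there. Between the two sides, one bond is new and one is gone: C3-S9 forms and C6-O7 breaks. C3-C4 drops to a single bond, C4-C6 rises to a double bond, and O7-S9 rises to a double bond. At the transition state the reacting atoms C3, C4, C6, O7 and S9 form a ring of five atoms. Each reaction energy is taken between the reactant and the product, each at its lowest located minimum; one set of geometries, optimised at B3LYP-D3(BJ)/def2-SVP, serves both levels; the energies are electronic, in the gas phase. From B3LYP-D3(BJ)/def2-SVP to B3LYP-D3(BJ)/def2-TZVP this step's reaction energy goes from 3.4 kcal/mol to -7.8 kcal/mol; that is a shift of -11.2 kcal/mol; so the reaction energy changes sign with the level. Within the class, over 98 counted steps, shifts run from -15.4 kcal/mol to -12.7 kcal/mol in eight cases of ten, with a median of -14.5 kcal/mol; this step, not one of those counted, lies over that span. For a further step in this class, take 14.5 kcal/mol off its reaction energy at B3LYP-D3(BJ)/def2-SVP to estimate the one at B3LYP-D3(BJ)/def2-TZVP, usually to within 1.8 kcal/mol, that span's farthest reach from its median; the margin tells how well the one level can stand in for the other in this class, not how accurate either is. For this step the rule yields 3.4 kcal/mol less 14.5 kcal/mol, that is -11.1 kcal/mol; at B3LYP-D3(BJ)/def2-TZVP the calculation gives -7.8 kcal/mol; the two values lie 3.3 kcal/mol apart, outside the margin; if the 14.5 kcal/mol is left out, the gap comes to 11.2 kcal/mol.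

How often such an estimate holds was counted on some computed cases of the class; for further cases it may hold less often.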